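`C[N+:9]([B-:1](F)(F)[CH2:8][CH:7]=[CH2:2])=[CH2:3]`

C2-C3 and C8-B1 are the two bonds to look for in the reaction as drawn, `C[N+:9]([B-:1](F)(F)[CH2:8][CH:7]=[CH2:2])=[CH2:3]>>C[N:9]([B:1](F)F)[CH2:3][CH2:2][CH:7]=[CH2:8]`. The step drawn here, read from left to right, is a transfer of the allyl group from boron to the imine carbon within the adduct of an allylborane with an imine, over a ring of six, giving an aminoborane. The reactant is a neutral molecule that carries two formal charges, negative on B1 and positive on N9. N9 is joined by a double bond to C3, a methylene end. The allyl chain is attached to B1 through C8, and its double bond is C2-C7, with C2 as the methylene end opposite the boron. Two fluorines sit on B1, and a methyl group sits on N9. The product is a neutral open-chain molecule with no formal charges. C2-C3 forms, linking the imine carbon to the allyl end that was remote from boron, and C8-B1 breaks, detaching the chain from B1. C2-C7 drops to a single bond, N9-C3 drops to a single bond, and C7-C8 rises to a double bond. N9 now bears a four-carbon chain that runs through C3 and C2 and ends in the methylene carbon C8. Throughout this class one molecule becomes another; energies, geometries and harmonic frequencies alike come from B3LYP-D3(BJ)/def2-SVP, gas phase; both reaction energies are taken between the reactant and the product, each at its lowest located minimum, the reactant side's energy being taken off the product side's. The electronic reaction energy of this step, -23.6 kcal/mol, becomes -21.8 kcal/mol with zero-point energy: the correction amounts to +1.8 kcal/mol. With the count of molecules unchanged no vibration is won from free motion or lost to it; each vibration holds zero-point energy even at absolute zero, and the correction comes from how stiff the vibrations are on either side. Leaving the class aside and counting all 17,607 computed steps in which one molecule becomes another, none larger than 26 non-hydrogen atoms, the corrections centre on a median of 0.0 kcal/mol, with four in five between -0.9 kcal/mol and +1.9 kcal/mol; a step of an unknown class can go by the rule by the count of molecules: its electronic reaction energy alone, with a margin of 1.9 kcal/mol. In this one class 192 steps are counted: median correction +1.8 kcal/mol, four fifths of them between +1.5 kcal/mol and +2.1 kcal/mol; this step's own correction lies inside that range. The class's rule gives a further step's reaction energy with zero-point energy as its electronic reaction energy plus 1.8 kcal/mol, and its margin is 0.3 kcal/mol (how far that range reaches from its median: at least four in five of the counted steps stay within that margin); the margins told here describe the correction's spread, not the reaction energy's accuracy. On this step the rule by the count of molecules adds nothing: -23.6 kcal/mol against -21.8 kcal/mol computed, 1.8 kcal/mol apart, inside the count's margin of 1.9 kcal/mol. The class's rule on this step: -23.6 kcal/mol plus 1.8 kcal/mol gives -21.8 kcal/mol, which is the computed value to the tenth; on this step the class's rule is the closer of the two.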